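`C[CH:7]([NH:9]/[CH:3]=[N:6]/N)[CH3:2]`

A: Two bonds carry this step. C7-C2 breaks and C2-N6 forms: the methyl carbon C2 leaves the isopropyl carbon C7 and ends up on the nitrogen N6. The reactant is `C[CH:7]([NH:9]/[CH:3]=[N:6]/N)[CH3:2]` and the product is `C[CH-:7]/[NH+:9]=[CH:3]\[N:6](N)[CH3:2]`.

B: Read the skeleton for me. What lies between C7 and N6?

A: C7 is bonded to N9, N9 to C3, and C3 to N6, which also bears the amino group. As drawn, N9-C3 rises to a double bond and C3-N6 drops to a single bond. The drawing of the product puts a negative formal charge on C7 and a positive one on N9, while the reactant is drawn with no formal charges at all.

B: A methyl group handed along a chain of four atoms, and a product drawn with separated charges. How high is the saddle point, and how does the figure depend on the level chosen?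

A: Conventions come before any figure: the level is B3LYP-D3(BJ)/def2-SVP in the gas phase and the energies are given in electronic energy, unless something else is named; a barrier is counted from the minimum at the reactant end of the path. The saddle point and the minima on both sides were optimised at that level, and every other level is a single point on those structures.

B: Then start with the level of the optimisation itself.

A: For the methyl shift the calculation finds a barrier in electronic energy above the minimum at the reactant end of the path at B3LYP-D3(BJ)/def2-SVP in the gas phase that comes to 83.4 kcal/mol. The product end is described by a 46.7 kcal/mol reaction energy in electronic energy between the minima at the two ends of the path at B3LYP-D3(BJ)/def2-SVP in the gas phase.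

B: What comes out when the dispersion term is left off and the basis set is kept?

A: In that case, set against B3LYP-D3(BJ)/def2-SVP, B3LYP/def2-SVP//B3LYP-D3(BJ)/def2-SVP raises the barrier, counted from the minimum at the reactant end of the path, by 1.5 kcal/mol, both in electronic energy in the gas phase. The computed result for the product end is a 46.7 kcal/mol reaction energy in electronic energy between the minima at the two ends of the path at B3LYP/def2-SVP//B3LYP-D3(BJ)/def2-SVP in the gas phase.

B: Next the two levels with the triple-zeta basis set.

A: For one of them, set against B3LYP-D3(BJ)/def2-SVP, M06-2X/def2-TZVP//B3LYP-D3(BJ)/def2-SVP raises the barrier, counted from the minimum at the reactant end of the path, by 6.2 kcal/mol, both in electronic energy in the gas phase. Its value for the product end is a 50.8 kcal/mol reaction energy in electronic energy between the minima at the two ends of the path at M06-2X/def2-TZVP//B3LYP-D3(BJ)/def2-SVP in the gas phase.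

B: And the other one?

A: There, set against B3LYP-D3(BJ)/def2-SVP, ωB97M-V/def2-TZVP//B3LYP-D3(BJ)/def2-SVP raises the barrier, counted from the minimum at the reactant end of the path, by 7.5 kcal/mol, both in electronic energy in the gas phase. With it goes a 53.0 kcal/mol reaction energy in electronic energy between the minima at the two ends of the path at ωB97M-V/def2-TZVP//B3LYP-D3(BJ)/def2-SVP in the gas phase.

B: Put all four barriers side by side for me.

A: For this one saddle point, the barrier in electronic energy above the minimum at the reactant end of the path in the gas phase, always with the saddle point and the minima on both sides as optimised at B3LYP-D3(BJ)/def2-SVP, comes to 83.4 kcal/mol at B3LYP-D3(BJ)/def2-SVP, 85.0 kcal/mol at B3LYP/def2-SVP, 89.7 kcal/mol at M06-2X/def2-TZVP and 91.0 kcal/mol at ωB97M-V/def2-TZVP.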